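Notes on the drawing, with the groups at the reacting atoms in view: `CC[N+:1](=[CH2:8])[O-:9].C1[CH:6]=[CH:7]1>>CC[N:1]1[CH2:8][C@H:6]2C[C@H:7]2[O:9]1`. The step drawn here, read from left to right, is a 1,3-dipolar cycloaddition of a nitrone to an alkene. In the nitrone, N1 carries an ethyl group and a formal positive charge, and it is double-bonded to C8, a methylene end with two hydrogens and no substituent. O9 sits on N1 and bears the formal negative charge. The alkene is cyclopropene: C6 and C7 share the double bond, each holds one hydrogen, and one methylene group bridges them to close a three-membered ring. Two bonds form: C8-C6 and O9-C7. C8-N1 drops to a single bond. C6-C7 drops to a single bond. The product has neutral N1 and O9 in a five-membered ring of N1, C8, C6, C7 and O9, fused along C6-C7 to the three-membered ring. The geometries are those optimised in the gas phase, and a solvent model enters by single-point energies on them; every barrier is taken from the separated molecules; one level serves throughout, B3LYP-D3(BJ)/def2-SVP, and the energies are electronic. For this step the calculation gives a barrier of 3.9 kcal/mol in a conductor-like polarizable continuum model of acetonitrile and of 3.5 kcal/mol in the SMD (solvation model based on density) continuum model of acetonitrile, and the shift is -0.4 kcal/mol. Across the 513 steps counted in this class, the shifts centre on a median of -0.6 kcal/mol, with eight of ten inside -1.0 kcal/mol to -0.1 kcal/mol; this step, itself counted, lies within that span. Should a further step of the class come up, the barrier in the SMD model of acetonitrile is estimated as the one in the conductor-like model of acetonitrile less 0.6 kcal/mol; that estimate has a margin of 0.5 kcal/mol, the span's greatest distance from the median; the margin speaks of the shift alone and leaves open whether either model is right; at 0.5 kcal/mol the margin is over half of the median's 0.6 kcal/mol: the rule says which way the barrier shifts rather than how far. On the present step 3.9 kcal/mol less 0.6 kcal/mol comes out at 3.3 kcal/mol; the barrier computed in the SMD model of acetonitrile is 3.5 kcal/mol, and that leaves 0.2 kcal/mol, inside the margin; without the 0.6 kcal/mol of the rule the gap is 0.4 kcal/mol.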